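Which bonds must go, and which must be made, in `C[C@H]1[C@H]([N+](=O)[O-])[C@@H:9]2[CH:6]=[CH:8][C@H:5]1[C:4](=O)[O:2]2>>O=[C:4]=[O:2].C[C@H]1[C@H]([N+](=O)[O-])[CH:9]=[CH:6][CH:8]=[CH:5]1`? Two bonds break, C5-C4 and C9-O2, and no new bond forms between atoms that were unbonded. The rest is a change of order among atoms already joined: C5-C8 rises to a double bond, C6-C9 rises to a double bond, C8-C6 drops to a single bond, and O2-C4 gains double-bond character. The fragment holding C4 and O2 leaves as carbon dioxide, and the carbon ring that remains carries two double bonds, a methyl group and a nitro group. The step drawn here, read from left to right, is a retro-Diels-Alder loss of carbon dioxide from the bicyclic adduct of a 2-pyrone and an alkene.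

How high is the saddle point between these structures? And what has to be fixed before one figure can stand for that height? A convention comes first: barriers are counted from the reactant at its lowest located minimum; unless something else is named they are given in electronic energy, in the gas phase, at ωB97M-V/def2-TZVP//B3LYP-D3(BJ)/def2-SVP. For `C[C@H]1[C@H]([N+](=O)[O-])[C@@H]2C=C[C@H]1C(=O)O2` the calculation finds a barrier in electronic energy above the reactant at its lowest located minimum at ωB97M-V/def2-TZVP//B3LYP-D3(BJ)/def2-SVP in the gas phase that comes to 39.5 kcal/mol.

That figure treats the nuclei as motionless, so the vibrations are the next thing to ask about. With zero-point energy included, the saddle point stands at a barrier in electronic energy with zero-point energy above the reactant at its lowest located minimum at ωB97M-V/def2-TZVP//B3LYP-D3(BJ)/def2-SVP in the gas phase that comes to 37.0 kcal/mol. What does the enthalpy say? The computed value is a barrier in enthalpy above the reactant at its lowest located minimum at ωB97M-V/def2-TZVP//B3LYP-D3(BJ)/def2-SVP in the gas phase that comes to 37.4 kcal/mol. Free energy is the next kind to check, and the harmonic treatment yields a barrier in free energy (harmonic, 1 atm) above the reactant at its lowest located minimum at ωB97M-V/def2-TZVP//B3LYP-D3(BJ)/def2-SVP in the gas phase that comes to 36.4 kcal/mol.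

Can the soft vibrations be trusted in that harmonic treatment? The treatment of low modes after Grimme gives each vibration an entropy between that of a harmonic oscillator and that of a free rotor, the closer to the rotor the softer the vibration, while zero-point energy and enthalpy stay harmonic. Handled in this way, the step has a barrier in free energy (low modes after Grimme, 1 atm) above the reactant at its lowest located minimum at ωB97M-V/def2-TZVP//B3LYP-D3(BJ)/def2-SVP in the gas phase that comes to 36.6 kcal/mol.

Does the standard state touch the result? For the harmonic treatment, the change of standard state brings a barrier in free energy (harmonic, 1 M) above the reactant at its lowest located minimum at ωB97M-V/def2-TZVP//B3LYP-D3(BJ)/def2-SVP in the gas phase that comes to 36.4 kcal/mol. With the low modes after Grimme, the same change brings a barrier in free energy (low modes after Grimme, 1 M) above the reactant at its lowest located minimum at ωB97M-V/def2-TZVP//B3LYP-D3(BJ)/def2-SVP in the gas phase that comes to 36.6 kcal/mol.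

From where is the count taken? The left side of the drawn step holds one molecule, so two partners do not come into it. The minimum at the reactant end of the path is a starting point of its own, and counted from there the step shows a barrier in electronic energy above the minimum at the reactant end of the path at ωB97M-V/def2-TZVP//B3LYP-D3(BJ)/def2-SVP in the gas phase that comes to 39.5 kcal/mol.

Where does the step lead?
The path ends with a -5.7 kcal/mol reaction energy in electronic energy between the minima at the two ends of the path at ωB97M-V/def2-TZVP//B3LYP-D3(BJ)/def2-SVP in the gas phase. It also shows a -9.3 kcal/mol reaction energy in electronic energy between the minima at the two ends of the path at B3LYP-D3(BJ)/def2-SVP in the gas phase.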